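`C[C:2](C)=[S+:1][O-:8].CC(C)OC[C:9]#[CH:4]`

What does exchanging the group on alkyne carbon C9 do to the barrier and to the transition state of this ring closure?

Both reactions start from the same molecule, `CC(C)=[S+][O-]`, and from a terminal alkyne, and both draw the same bond changes. For the isopropoxy member the reaction reads `C[C:2](C)=[S+:1][O-:8].CC(C)OC[C:9]#[CH:4]>>CC(C)OC[C:9]1=[CH:4][O:8][S:1][C:2]1(C)C`. C2-C9 forms and O8-C4 forms, C2-S1 drops to a single bond, and C4-C9 drops from a triple to a double bond. The product holds a five-membered ring made of C2, S1, O8, C4 and C9.

What differs is the group on C9. The isopropoxy member brings `[CH:4]#[C:9]COC(C)C`, where one methylene joins C9 to an ether oxygen. The acetoxymethyl member brings `[CH:4]#[C:9]CCOC(C)=O`, where two methylenes join C9 to an ester oxygen. The group therefore stands directly on an atom that gains a bond, while C4 keeps its hydrogen in both reactions.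

What happens to the barrier when this group is exchanged? Energies here follow one convention: unless something else is named, barriers are counted from the separated molecules and given in electronic energy, in the gas phase, at ωB97M-V/def2-TZVP//B3LYP-D3(BJ)/def2-SVP. Going from the acetoxymethyl member to the isopropoxy member lowers the barrier in electronic energy above the separated molecules at ωB97M-V/def2-TZVP//B3LYP-D3(BJ)/def2-SVP in the gas phase by 1.1 kcal/mol, from 25.1 kcal/mol to 24.0 kcal/mol.

Now the two transition states, bond by bond. For what comes next, the bond orders are of Wiberg's kind, in the IAO basis and the charges are IAO charges, at B3LYP-D3(BJ)/def2-SVP. The bond at the carbon carrying the group is C2-C9, and the question about it comes ahead of the one about its partner across the ring, O8-C4. Does either new bond run ahead of the other, and does the answer differ between the two reactions? C2-C9 and O8-C4 are about equally far along at the transition state of the isopropoxy member, and at the transition state of the acetoxymethyl member, O8-C4 and C2-C9 are about equally far along.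

Where on the path do these saddle points lie? The transition state is early in both members.

How do the two structures compare in bond progress and in the charges on the atoms that gain bonds? Set side by side, the two members are about the same in the share of its change in bond order that C2-C9 has made, the share of its change in bond order that O8-C4 has made, the charge on C2, the charge on O8, the charge on C9 and the charge on C4, all at the transition state.

The step ends at the ring, `CC(C)OCC1=COSC1(C)C` in one reaction and `CC(=O)OCCC1=COSC1(C)C` in the other. How do the two reaction energies compare? The reaction energy in electronic energy between the separate, relaxed molecules of the two sides at ωB97M-V/def2-TZVP//B3LYP-D3(BJ)/def2-SVP in the gas phase for the acetoxymethyl member, -46.5 kcal/mol, is higher than that for the isopropoxy member, -49.3 kcal/mol.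

One question remains: what do the two barriers look like from the method that gave the geometries? The barrier in electronic energy above the separated molecules at B3LYP-D3(BJ)/def2-SVP in the gas phase for the acetoxymethyl member, 14.4 kcal/mol, and that for the isopropoxy member, 14.1 kcal/mol, are about the same.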